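I read the bonds off the drawing: `c1cc(ccc1)-c1[c:9](nnc(-c2ccccc2)c1-c1ccccc1)[O-:8].C[CH2:5][Br:7]>>n1c(-c2ccccc2)c(c([c:9]([O:8][CH2:5]C)n1)-c1ccccc1)-c1ccccc1.[Br-:7]`. O8-C5 forms. C5-Br7 breaks. That is one bond made and one bond lost, and both sit at C5. What happens here is an SN2 attack on an alkyl halide by an aryloxide.

Now the groups. The substrate carries the negative formal charge on O8, and O8 sits on C9. C9 belongs to a six-membered ring with two adjacent nitrogens. One of those nitrogens is bonded to C9. The other three ring carbons each bear a phenyl group, and one of them is the second ring neighbour of C9. In the bromoethane, C5 carries Br7, a methyl group and two hydrogens. In the product, O8 bridges C9 and C5, and Br7 stands alone as an anion.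

I have three questions. How long are O8-C5 and C5-Br7 at the saddle? How much bonding does each one carry there? Which partner gives up electrons? I take them one at a time.

Distances come next. In the reactant I read a C5-Br7 distance of 1.98 Å at the reactant end. In the product I read an O8-C5 distance of 1.46 Å at the product end of the path. The optimised saddle point has lengths of 2.05 Å for O8-C5 and 2.48 Å for C5-Br7 in the transition state.

Now the bonding in that same picture. I note that bond orders (Wiberg) and charges are from GFN2-xTB. At the saddle point I find a bond order of 0.31 for O8-C5 at the transition state and a bond order of 0.52 for C5-Br7. O8-C9 is drawn as a single bond on both sides. The computed saddle point has a bond order of 1.40 for O8-C9.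

Which way does charge move between the partners? I check both: the substrate has given up charge at the transition state, and the bromoethane has taken up charge at the transition state.

One thing remains, the energy. I fix the terms: the measure is gas-phase electronic energy, from the two partners' complex, save where noted. Both energies and geometries were obtained with a neural network potential, OrbMol v2. How high is the barrier for this step? The computation shows a barrier that comes to 16.0 kcal/mol. The path began from one initial conformer. The potential was built to copy ωB97M-V in def2-TZVPD.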